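Begin at the reactant end of the path, before any bond has started to change. You have this reaction in front of you: `CCC[C:3]1=[C:8](C)[C@@H:4]2CC[C@H:2]1[C:5]2=[O:1]>>CCC[C:3]1=[CH:2]CC[CH:4]=[C:8]1C.[C-:5]#[O+:1]`. The step drawn here, read from left to right, is a cheletropic loss of carbon monoxide from a cyclic ketone to a diene.

What do you have at that end of the path? A bicyclic ketone, `CCC[C:3]1=[C:8](C)[C@@H:4]2CC[C@H:2]1[C:5]2=[O:1]`. Read it outward from the carbonyl group. C5 carries the oxygen O1 and is bonded to two carbons, C4 and C2, so the ketone carbon forms a bridge of a single atom between them. C4 and C2 are ring-junction carbons, each with one hydrogen. Besides C5, two routes link them: one runs through two methylene groups, the other through C8 and C3, the two carbons of the ring double bond. Count those four atoms with C4 and C2 and you have a six-membered ring, spanned by C5.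

What do the reacting atoms carry? C3 bears a propyl group and is bonded to C2. C8 bears a methyl group and is bonded to C4. So the propyl group stands next to one end of the carbonyl bridge and the methyl group next to the other. Neither C3 nor C8 has a hydrogen.

Now, which bonds change? Two bonds break: C4-C5 and C2-C5. Both belong to the carbonyl carbon, so C5 leaves with O1 as carbon monoxide, `[C-:5]#[O+:1]`. The C5-O1 bond, a double bond in the ketone, is drawn as a triple bond in that small molecule. Inside the six-membered ring, C4-C8 rises to a double bond, C3-C2 rises to a double bond, and C8-C3 drops to a single bond. What remains is the diene `CCC[C:3]1=[CH:2]CC[CH:4]=[C:8]1C`: a six-membered ring with its two double bonds joined through C8-C3, the propyl group still on C3, the methyl group still on C8, and the two methylene groups untouched. C2 and C4 each keep their hydrogen.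

How far have the two breaking bonds come at the saddle point, and where does that place this step among its like?

At B3LYP-D3(BJ)/def2-SVP in the gas phase: electronic energies, counted from the minimum at the reactant end of the path; a bond's progress is the share made of its change in Wiberg bond order between the path's two ends. 36.6 kcal/mol up to the saddle point, +9.2 kcal/mol from end to end of the path. The saddle point has C4-C5 at 2.08 Å (bond order 0.41) and C2-C5 at 2.10 Å (bond order 0.40). At the saddle point the two breaking bonds have come 56% of their way on the mean; its class, 333 steps computed alike, has a median of 58%, with eight of ten from 56% to 60%: this step lies at the lower edge of that span, within a point of its end. Up to a reaction energy of +28.4 kcal/mol, their median, these steps make up the less uphill half, with saddle points at a median of 57%; the other half at 58%: within a point of each other: in this class the two halves do not part; this step is of the less uphill half. Three classes, computed alike and ordered by their median reaction energies, each with that median and, behind it, the median of how far the bonds have come at its saddle points: a 1,3-dipolar cycloaddition of a nitrile ylide to an alkyne, 46 steps: -91.5 kcal/mol, 16%; a loss of carbon dioxide from a beta-lactone ([2+2] cycloreversion to an alkene), 142 steps: -14.7 kcal/mol, 59%; this step's class, 333 steps: +28.4 kcal/mol, 58%. A next step of this step's class has 2 points to allow for around the class's median: eight of ten or more of its steps keep within that.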